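To the forecaster, the change in `[H]/N=[CH:2]/[N:8](C)/[CH:7]=[CH:3]/O>>[H]/N=[CH:2]/[CH:3](O)/[CH:7]=[N:8]/C` looked like a shift of one carbon, C2, from the nitrogen N8 over to the far end of the vinyl arm. Read the drawing the way you would read any scheme. In the reactant N8 carries three things: the methyl group, C2 of the imine arm, and C7. C7 is double-bonded to C3, and C3 bears the hydroxyl group. In the product C3 carries the hydroxyl group, a hydrogen, C2 and C7, and N8 is left with its methyl group and C7. So C2-C3 forms and N8-C2 breaks in the same step, while N8-C7 rises to a double bond and C7-C3 drops to a single bond.

The forecaster pictured the new bond as an attack of an enol carbon on an amidine carbon, with the leaving nitrogen pushed out. The forecaster thought that the hydroxyl group and N8 should make C3 rich in electrons (a mistake for the hydroxyl group, whose π donation enriches C7 instead), and that the imine nitrogen should make C2 ready to take them. That push and pull should lower the cost compared with a plain shift of an alkyl group. Even so, the route would have to pass through a ring of four atoms, N8, C2, C3 and C7, with C2 bridging N8 and C3. The forecaster judged a shift of this kind unfavourable by its nature. The forecaster reasoned that the two ends of the step should lie close in energy. From that balance it concluded that the transition state should be central. At that point N8-C2 should be stretched and C2-C3 should still be the longer of the two.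

Now to the calculation. One convention comes in here: energies are given in electronic energy at ωB97M-V/def2-TZVP//B3LYP-D3(BJ)/def2-SVP in the gas phase, unless something else is named, and a barrier is counted from the minimum at the reactant end of the path. For the step as a whole, the calculation reports a reaction energy in electronic energy between the minima at the two ends of the path at ωB97M-V/def2-TZVP//B3LYP-D3(BJ)/def2-SVP in the gas phase that comes to 3.8 kcal/mol. The price of getting over the top is what a chemist asks about next, and the computed answer is a barrier of 59.9 kcal/mol in electronic energy above the minimum at the reactant end of the path at ωB97M-V/def2-TZVP//B3LYP-D3(BJ)/def2-SVP in the gas phase. The blind forecast of 38.0 kcal/mol for the barrier in electronic energy above the minimum at the reactant end of the path at ωB97M-V/def2-TZVP//B3LYP-D3(BJ)/def2-SVP in the gas phase lies 21.9 kcal/mol under the calculated value.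

Then the two bonds that carry the shift. On the bond that has to break, the reactant has an N8-C2 distance of 1.38 Å at the reactant end of the path, and the saddle point has an N8-C2 distance of 1.58 Å at the transition state. The forecast of 2.00 Å for N8-C2 is 0.42 Å longer than the calculated value. The new bond comes next: the product holds a C2-C3 distance of 1.51 Å at the product end of the path, and the saddle point holds a C2-C3 distance of 1.79 Å at the transition state. The forecast of 2.20 Å for C2-C3 is 0.41 Å longer than the calculated value.

How far has each bond come at the top? To put that in numbers, by bond order is meant the Wiberg bond order in the IAO basis, by charge the IAO charge, at B3LYP-D3(BJ)/def2-SVP. The optimised saddle point has C2-C3 with a bond order of 0.63 at the transition state and N8-C2 with a bond order of 0.74. In the chain beside them stand N8-C7 with a bond order of 1.62 and C7-C3 with a bond order of 1.14. Counted between the two ends of the path, C2-C3 stands at 65% of its change in bond order, and N8-C2 stands at 37% of its change in bond order. C2-C3 is further along than N8-C2 at the transition state. The two forming and breaking bonds have made 51% of their change in bond order on average at the transition state. As for the whole journey, along the path the bonds change in one stage. On where the top of the climb sits, the blind forecast that the transition state would be central holds: the saddle point is central.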